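In the reaction as drawn, `N#CC[N:9]=[N+:2]=[N-:1].C[C:3]#[C:5]c1cccnc1>>C[c:3]1[n:9](CC#N)[n:2][n:1][c:5]1-c1cccnc1`, the azide end N9 carries a methylene group that bears the cyano group, and N2 links N9 to the other azide end, N1. The alkyne carbons differ: C3 carries a methyl group and C5 carries a pyridyl ring. The step drawn here, read from left to right, is a 1,3-dipolar cycloaddition of an azide to an alkyne. Two bonds form, N9-C3 and N1-C5. The product, `Cc1c(-c2cccnc2)nnn1CC#N`, holds a five-membered ring of three nitrogen atoms and two carbon atoms.

The forecaster reasoned that the alkyne pi bond would be strong and that the azide would have to bend considerably. The substituents on both alkyne carbons should make the approach harder than at a terminal alkyne. The cyanomethyl group was thought to lower the highest occupied orbital of the azide. The pyridyl ring should be mildly electron-poor, and the methyl group should raise the alkyne orbitals slightly. The forecaster concluded that the electronic match between the partners would be weakly polarised. For the overall change, the forecaster reasoned that trading two pi bonds for two sigma bonds and gaining the new ring would make the step strongly exothermic. Conjugation of the pyridyl ring with the new ring should add a small extra stabilisation.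

The word barrier needs a convention before any value can be attached to it. In what follows, energies are given in electronic energy at ωB97M-V/def2-TZVP//B3LYP-D3(BJ)/def2-SVP in the gas phase and a barrier is counted from the separated molecules, unless something else is named. The calculation gives a 20.3 kcal/mol barrier above the separated molecules, in electronic energy at ωB97M-V/def2-TZVP//B3LYP-D3(BJ)/def2-SVP in the gas phase. The blind forecast of 27.0 kcal/mol for the barrier in electronic energy above the separated molecules at ωB97M-V/def2-TZVP//B3LYP-D3(BJ)/def2-SVP in the gas phase turned out 6.7 kcal/mol too high.

The same saddle point can also be quoted at other levels of theory. Level after level on the same structures (the saddle point and the minima on both sides, from B3LYP-D3(BJ)/def2-SVP), the barrier in electronic energy above the separated molecules in the gas phase reads 14.6 kcal/mol at B3LYP-D3(BJ)/def2-SVP, 18.8 kcal/mol at M06-2X/6-31G(d), 18.8 kcal/mol at ωB97X-D/def2-SVP and 20.3 kcal/mol at ωB97M-V/def2-TZVP. Going from B3LYP-D3(BJ)/def2-SVP to M06-2X/6-31G(d)//B3LYP-D3(BJ)/def2-SVP, in electronic energy in the gas phase, raises the barrier, counted from the separated molecules, by 4.2 kcal/mol. Likewise, going from B3LYP-D3(BJ)/def2-SVP to ωB97X-D/def2-SVP//B3LYP-D3(BJ)/def2-SVP, in electronic energy in the gas phase, raises the barrier, counted from the separated molecules, by 4.2 kcal/mol.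

Past the saddle point, the path leads to the product. The step shows a reaction energy that comes to -68.0 kcal/mol between the minima at the two ends of the path, in electronic energy at ωB97M-V/def2-TZVP//B3LYP-D3(BJ)/def2-SVP in the gas phase. Beside it stands a reaction energy that comes to -65.8 kcal/mol between the minima at the two ends of the path, in electronic energy at B3LYP-D3(BJ)/def2-SVP in the gas phase. The step also has a reaction energy that comes to -73.2 kcal/mol between the separate, relaxed molecules of the two sides, in electronic energy at ωB97M-V/def2-TZVP//B3LYP-D3(BJ)/def2-SVP in the gas phase. The blind forecast of -57.0 kcal/mol for the reaction energy in electronic energy between the separate, relaxed molecules of the two sides at ωB97M-V/def2-TZVP//B3LYP-D3(BJ)/def2-SVP in the gas phase turned out 16.2 kcal/mol too high.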